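In `C[C:7](=[CH2:2])[N-:3][N+:6]#[C:1]c1cccc(Cl)c1>>C[C:7]1=[N:3][N:6]=[C:1](c2cccc(Cl)c2)[CH2:2]1` the bond C1-C2 has to be made, C7-C2 drops to a single bond, C1-N6 passes from triple to double, and N3-C7 rises to a double bond.

The step drawn here, read from left to right, is a 1,5-electrocyclisation of an N-vinyl nitrile imine.

Is any connection lost outright? None is: no pair of atoms bonded on the left stands unbonded on the right.

What is the molecule on the left? It is an open chain, with the atoms C2, C7, N3, N6 and C1 in that order, and its two ends are the methylene carbon C2 and the carbon C1. It carries two formal charges of opposite sign, the negative one on N3 and the positive one on N6.

What sits at the reacting atoms? C7 bears a methyl group, C2 bears two hydrogens, and C1 bears a meta-chlorophenyl ring.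

What is the molecule on the right? It is a ring of five atoms, with two neighbouring nitrogen atoms, two carbon-nitrogen double bonds and one methylene carbon.

Where do the formal charges stand in that ring? Neither N3 nor N6 bears one, and the molecule on the right is drawn with none at any atom.

Throughout this class one molecule becomes another; a reaction energy here is the product side's energy less the reactant side's, taken between the reactant and the product, each at its lowest located minimum; the level is B3LYP-D3(BJ)/def2-SVP in the gas phase, for geometries and harmonic frequencies too. This step's reaction energy: -40.9 kcal/mol in electronic energy, -39.4 kcal/mol with zero-point energy; the correction is +1.5 kcal/mol. The correction is a change in zero-point energy, the energy that every vibration keeps even at absolute zero: as many molecules leave as entered, and what changes is how stiff the vibrations are. For the 14,077 computed steps of whatever class in which one molecule becomes another, the largest with 26 non-hydrogen atoms, around a median of 0.0 kcal/mol, four in five of the corrections lie from -0.9 kcal/mol to +1.8 kcal/mol; where no class is known, nothing is added to the electronic reaction energy; keep a margin of 1.8 kcal/mol. +1.5 kcal/mol is the median correction of 133 counted steps of this one class; four in five of them lie from +1.2 kcal/mol to +1.7 kcal/mol; the step told here stands inside that range. To estimate the reaction energy with zero-point energy of a further step of this class, add 1.5 kcal/mol to its electronic reaction energy and allow 0.3 kcal/mol, as far as that range reaches from the median; what the margin covers is the correction's spread, not the error of a reaction energy. This step by the coarser rule: -40.9 kcal/mol unchanged, against -39.4 kcal/mol from the calculation, a gap of 1.5 kcal/mol, inside that rule's margin of 1.8 kcal/mol. The class's rule on this step: -40.9 kcal/mol plus 1.5 kcal/mol gives -39.4 kcal/mol, which is the computed value to the tenth; of the two the class's rule lands nearer. With the geometries unchanged, a better level, ωB97M-V/def2-TZVP, gives this step an electronic reaction energy of -52.4 kcal/mol.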